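How high is the barrier of this step, when one saddle point seems to carry several different numbers?

Begin with the groups on the reacting atoms, as drawn here: `[CH3:1][OH:8].CC(C)(c1ccccc1F)[CH:4]=[O:2]>>[CH2:1]=[O:8].CC(C)(c1ccccc1F)[CH2:4][OH:2]`. C1 bears only hydrogens beside O8, and O8 bears H8. C4 bears O2 and one hydrogen, and its neighbour is a quaternary carbon with two methyl groups and a fluorinated benzene ring. Two bonds form, H1-C4 and H8-O2. Two break, H1-C1 and O8-H8. C1-O8 rises to a double bond, and C4-O2 drops to a single bond.

As drawn, from left to right, this step is an uncatalysed transfer of two hydrogens from an alcohol to a carbonyl group.

Before any calculation, a forecaster looked at these structures and asked what might ease the step. The forecaster reasoned that no metal, acid or base would activate either partner. It expected nothing around the molecules to stabilise the partial charges. It thought that both hydrogens would have to move through a cyclic arrangement while a full carbon-hydrogen bond broke. For these reasons the forecaster expected a high barrier. The forecaster reasoned that formaldehyde would lack the stabilising alkyl substituent of the starting aldehyde. It concluded that the reaction would be moderately uphill.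

Now we need energies, and first we must fix what one means. Unless something else is named, an energy here is an electronic energy at ωB97M-V/def2-TZVP on geometries from B3LYP-D3(BJ)/def2-SVP in the gas phase, and a barrier is counted from the separated molecules. With that agreed, the calculation gives a barrier of 30.9 kcal/mol in electronic energy above the separated molecules at ωB97M-V/def2-TZVP//B3LYP-D3(BJ)/def2-SVP in the gas phase. The blind forecast of 39.0 kcal/mol for the barrier in electronic energy above the separated molecules at ωB97M-V/def2-TZVP//B3LYP-D3(BJ)/def2-SVP in the gas phase lies 8.1 kcal/mol over the calculated value.

So where does the count start? The saddle point stays the same one, and only the reference moves. The step then carries a barrier of 38.4 kcal/mol in electronic energy above the complex of the two partners at ωB97M-V/def2-TZVP//B3LYP-D3(BJ)/def2-SVP in the gas phase. Counted from the complex of the two partners the barrier in electronic energy at B3LYP-D3(BJ)/def2-SVP in the gas phase is 10.9 kcal/mol higher than counted from the separated molecules. The depth of the complex is no sharp number here: in a double-zeta basis close partners borrow each other's basis functions, and that lowers both the complex and the transition state by a few kcal/mol against the separated molecules.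

Next, keep the geometries fixed and change the method, which is the second thing a quoted barrier depends on. On the geometries optimised at B3LYP-D3(BJ)/def2-SVP, the saddle point's and those of the minima on both sides, the barrier in electronic energy above the separated molecules in the gas phase comes to 22.0 kcal/mol at B3LYP-D3(BJ)/def2-SVP, 25.9 kcal/mol at B3LYP-D3(BJ)/6-31G(d), 27.5 kcal/mol at B3LYP-D3(BJ)/def2-TZVP, 29.1 kcal/mol at M06-2X/6-31G(d) and 30.9 kcal/mol at ωB97M-V/def2-TZVP. Each of the next three comparisons starts from the first method in that list. To begin with, going from B3LYP-D3(BJ)/def2-SVP to B3LYP-D3(BJ)/6-31G(d)//B3LYP-D3(BJ)/def2-SVP, in electronic energy in the gas phase, raises the barrier, counted from the separated molecules, by 3.9 kcal/mol. The second comparison is this one: going from B3LYP-D3(BJ)/def2-SVP to B3LYP-D3(BJ)/def2-TZVP//B3LYP-D3(BJ)/def2-SVP, in electronic energy in the gas phase, raises the barrier, counted from the separated molecules, by 5.5 kcal/mol. The third concerns another functional: going from B3LYP-D3(BJ)/def2-SVP to M06-2X/6-31G(d)//B3LYP-D3(BJ)/def2-SVP, in electronic energy in the gas phase, raises the barrier, counted from the separated molecules, by 7.0 kcal/mol.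

The last thing varied is the medium, with two continuum models for each of two solvents. Here too we stay with the one saddle point. For the first solvent, going from the gas phase to a conductor-like polarizable continuum model of acetonitrile at B3LYP-D3(BJ)/def2-SVP, in electronic energy, raises the barrier, counted from the separated molecules, by 1.9 kcal/mol, and going from the gas phase to the SMD (solvation model based on density) continuum model of acetonitrile at B3LYP-D3(BJ)/def2-SVP, in electronic energy, moves the barrier, counted from the separated molecules, by 0.9 kcal/mol, which counts as about the same. For the second, going from the gas phase to a conductor-like polarizable continuum model of toluene at B3LYP-D3(BJ)/def2-SVP, in electronic energy, raises the barrier, counted from the separated molecules, by 1.2 kcal/mol, and going from the gas phase to the SMD (solvation model based on density) continuum model of toluene at B3LYP-D3(BJ)/def2-SVP, in electronic energy, moves the barrier, counted from the separated molecules, by 0.8 kcal/mol, which counts as about the same.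

That leaves the question of where the step leads. The path ends with a reaction energy in electronic energy between the minima at the two ends of the path at ωB97M-V/def2-TZVP//B3LYP-D3(BJ)/def2-SVP in the gas phase that comes to 3.7 kcal/mol. It also shows a reaction energy in electronic energy between the minima at the two ends of the path at B3LYP-D3(BJ)/def2-SVP in the gas phase that comes to 3.7 kcal/mol. The two sides have a reaction energy in electronic energy between the separate, relaxed molecules of the two sides at ωB97M-V/def2-TZVP//B3LYP-D3(BJ)/def2-SVP in the gas phase that comes to 3.3 kcal/mol. The blind forecast of 7.0 kcal/mol for the reaction energy in electronic energy between the separate, relaxed molecules of the two sides at ωB97M-V/def2-TZVP//B3LYP-D3(BJ)/def2-SVP in the gas phase lies 3.7 kcal/mol over the calculated value.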